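Student: How close can one come to the barrier and the transition state of this ring opening from the drawings alone?

Tutor: Let us take one case where somebody tried. The forecaster could see the two structures, the list of bonds that change, and the method and medium of the calculation. It saw no energy, no length and no bond order.

The drawing is `[H]/N=[C:6]1\[C-:3](O)[C@@H:4](C)[NH2+:7]1>>[H]/N=[C:6](\[C:3](O)=[CH:4]\C)[NH2:7]`. The reactant is a ring of four atoms: C3, C4, N7 and C6. C3 carries a formal negative charge and a hydroxyl group. C4 carries a methyl group. N7 carries a formal positive charge and two hydrogens. In the product the ring is open and no formal charge remains. N7-C4 breaks, and C3-C4 rises to a double bond.

Now the reasoning. The forecaster pictured the lone pair on C3 swinging toward C4 while the pair of the breaking bond would stay on N7. It reasoned that opening the small ring and cancelling the two formal charges should both push the step forward. The forecaster argued that separated charges would be costly without a surrounding medium, so the product should lie well below the reactant. From such a release of energy the forecaster inferred that the barrier should be low and that the transition state should come early. It expected the ring bond to need only a short stretch before the system would run down to the product.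

Then the calculation. Start with geometry. It gives N7-C4 measuring 1.53 Å at the reactant end of the path and N7-C4 measuring 1.86 Å at the transition state. For the electronic side a convention is needed: the charges are IAO charges and the bond orders are of Wiberg's kind, in the IAO basis, at B3LYP-D3(BJ)/def2-SVP. The calculation gives N7-C4 with a bond order of 0.59 at the transition state, and N7-C4 has covered 35% of the way to its product bond order. Beside it stand C3-C4 with a bond order of 1.19 and C3-C6 with a bond order of 1.28. On the nitrogen the calculation finds a charge of -0.24 e on N7 at the reactant end of the path and a charge of -0.34 e on N7 at the transition state. As for the course of events, along the path the bonds change in one stage.

For the energies another convention applies: barriers are counted from the minimum at the reactant end of the path; unless something else is named they are given in electronic energy, in the gas phase, at ωB97M-V/def2-TZVP//B3LYP-D3(BJ)/def2-SVP. The calculation gives a reaction energy of -57.5 kcal/mol in electronic energy between the minima at the two ends of the path at ωB97M-V/def2-TZVP//B3LYP-D3(BJ)/def2-SVP in the gas phase. The climb comes out as a 14.0 kcal/mol barrier in electronic energy above the minimum at the reactant end of the path at ωB97M-V/def2-TZVP//B3LYP-D3(BJ)/def2-SVP in the gas phase.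

Now the verdicts, item by item. On the position along the path: the blind forecast that the transition state would be early holds: the transition state is early. On the breaking bond: the blind forecast of 1.95 Å for N7-C4 at the transition state came out 0.09 Å too long, which counts as a hit. On the height of the climb: the blind forecast of 7.0 kcal/mol for the barrier in electronic energy above the minimum at the reactant end of the path at ωB97M-V/def2-TZVP//B3LYP-D3(BJ)/def2-SVP in the gas phase came out 7.0 kcal/mol too low.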